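Before any calculation, what can be known at all? The forecaster could see the drawn structures and the bonds that change, and it could see no energy, no distance and no bond order. The reaction is `C[C:8](C)=[C:5](N)/[N:7]=[C:4](\C)N>>C[C:8]1(C)[C:5](N)=[N:7][C:4]1(C)N`.

On the left stands an open chain. C8 carries two methyl groups and is double-bonded to C5, C5 carries an amino group and is joined to N7, and N7 is double-bonded to C4, which carries a methyl group and an amino group. On the right the two ends of the chain are joined. C4-C8 forms and closes a ring of four atoms, C5-N7 rises to a double bond, and C5-C8 and C4-N7 each drop to a single bond.

What would such a closure cost? The forecaster thought that the amino group on C5 and N7 would donate electron density into the open chain, which would make the closure reluctant. It reasoned that closing the ring would sacrifice conjugation and that the step should be clearly uphill. The forecaster judged that the groups on the two ends might push them toward each other but would not overturn that cost. The forecaster concluded that these costs should show in the barrier. The forecaster inferred that an uphill step would have a late transition state. The forecaster pictured a new C4-C8 bond that would be substantially developed and still longer than a full single bond.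

All of that needs testing, one item at a time. How many stages does the path have? The path has a single stage, with a single imaginary frequency of 302i cm-1.

Next comes the question of energy. What follows is electronic energy at ωB97M-V/def2-TZVP on geometries from B3LYP-D3(BJ)/def2-SVP in the gas phase wherever nothing else is named, with each barrier counted from the minimum at the reactant end of the path. How do the two ends of the path stand against each other? The energy balance of the closure comes to a reaction energy of 6.9 kcal/mol in electronic energy between the minima at the two ends of the path at ωB97M-V/def2-TZVP//B3LYP-D3(BJ)/def2-SVP in the gas phase. And how high is the climb? The calculation gives a 32.9 kcal/mol barrier in electronic energy above the minimum at the reactant end of the path at ωB97M-V/def2-TZVP//B3LYP-D3(BJ)/def2-SVP in the gas phase. The blind forecast of 40.0 kcal/mol for the barrier in electronic energy above the minimum at the reactant end of the path at ωB97M-V/def2-TZVP//B3LYP-D3(BJ)/def2-SVP in the gas phase came out 7.1 kcal/mol too high.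

A barrier alone says nothing of the geometry, so the new bond has to be measured. The optimised structures have a C4-C8 distance of 1.62 Å at the product end of the path and a C4-C8 distance of 2.19 Å at the transition state. The forecast of 2.10 Å for C4-C8 came out 0.09 Å too short, which counts as a hit.

What do the electrons do along the way? By bond order is meant the Wiberg bond order in the IAO basis, by charge the IAO charge, at B3LYP-D3(BJ)/def2-SVP. The dimethyl end of the new bond appears as C8 with a charge of -0.11 e at the reactant end of the path and C8 with a charge of -0.15 e at the transition state. The other end of the new bond shows C4 with a charge of 0.28 e at the reactant end of the path and C4 with a charge of 0.29 e at the transition state.

How far have the bonds come? The ring-closing bond has a C4-C8 bond order of 0.41, and C4-C8 has made 43% of its change in bond order. The three remaining bonds stand at a C5-C8 bond order of 1.19, a C5-N7 bond order of 1.46 and a C4-N7 bond order of 1.19. The blind forecast that the transition state would be late does not hold: this is a central transition state.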